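`CC1[N:9]=[N:5][C:2](=O)[NH:4]1`

One bond has to be made and one has to be given up: N4-N9 forms and N4-C2 breaks. What does that do to the molecule? In the reactant `CC1[N:9]=[N:5][C:2](=O)[NH:4]1` the atoms N9, N5, C2 and N4 belong to a five-membered ring, closed by the carbon that carries the methyl group. N4 bears a hydrogen and is bonded to the carbonyl carbon C2. In the product `CC1[N:9]([N:5]=[C:2]=O)[NH:4]1` N4 has left C2 and is attached to N9, so a three-membered ring of N4, N9 and the methyl-bearing carbon remains. N5, C2 and the oxygen now hang from N9 as an open chain. As drawn, C2-N5 rises to a double bond and N5-N9 drops to a single bond. At the saddle point the reacting atoms form a ring of four atoms.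

What has to be fixed before any energy can be quoted? The convention, and here barriers are counted from the minimum at the reactant end of the path; unless something else is named they are given in electronic energy, in the gas phase, at B3LYP-D3(BJ)/def2-SVP. The saddle point and the minima on both sides of it were optimised at that level, and every other level named below is a single point on those structures.

How high is the climb at the geometry's own level? The calculation finds a barrier in electronic energy above the minimum at the reactant end of the path at B3LYP-D3(BJ)/def2-SVP in the gas phase that comes to 83.9 kcal/mol. Where does the product end lie? The same treatment yields a reaction energy in electronic energy between the minima at the two ends of the path at B3LYP-D3(BJ)/def2-SVP in the gas phase that comes to 49.1 kcal/mol.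

What happens to the barrier when the dispersion correction is left out and nothing else is touched? The single points then give a barrier in electronic energy above the minimum at the reactant end of the path at B3LYP/def2-SVP//B3LYP-D3(BJ)/def2-SVP in the gas phase that comes to 84.0 kcal/mol. Set against the starting value, going from B3LYP-D3(BJ)/def2-SVP to B3LYP/def2-SVP//B3LYP-D3(BJ)/def2-SVP, in electronic energy in the gas phase, moves the barrier, counted from the minimum at the reactant end of the path, by 0.1 kcal/mol, which counts as about the same. For the two ends of the path this level has a reaction energy in electronic energy between the minima at the two ends of the path at B3LYP/def2-SVP//B3LYP-D3(BJ)/def2-SVP in the gas phase that comes to 47.9 kcal/mol.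

Next in line is a level that differs in both parts of its name. How high does it place the saddle point? It returns a barrier in electronic energy above the minimum at the reactant end of the path at M06-2X/def2-TZVP//B3LYP-D3(BJ)/def2-SVP in the gas phase that comes to 85.0 kcal/mol. In terms of the shift, going from B3LYP-D3(BJ)/def2-SVP to M06-2X/def2-TZVP//B3LYP-D3(BJ)/def2-SVP, in electronic energy in the gas phase, raises the barrier, counted from the minimum at the reactant end of the path, by 1.1 kcal/mol. Its answer for the product end is a reaction energy in electronic energy between the minima at the two ends of the path at M06-2X/def2-TZVP//B3LYP-D3(BJ)/def2-SVP in the gas phase that comes to 47.1 kcal/mol.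

One level is left to ask. For the product end it comes back with a reaction energy in electronic energy between the minima at the two ends of the path at ωB97M-V/def2-TZVP//B3LYP-D3(BJ)/def2-SVP in the gas phase that comes to 50.3 kcal/mol. For the climb it has a barrier in electronic energy above the minimum at the reactant end of the path at ωB97M-V/def2-TZVP//B3LYP-D3(BJ)/def2-SVP in the gas phase that comes to 84.3 kcal/mol. How does that stand against the starting value? Here going from B3LYP-D3(BJ)/def2-SVP to ωB97M-V/def2-TZVP//B3LYP-D3(BJ)/def2-SVP, in electronic energy in the gas phase, moves the barrier, counted from the minimum at the reactant end of the path, by 0.3 kcal/mol, which counts as about the same.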